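`Cl[C:6](=[CH2:9])[CH:8]=[O:4].C1[CH:5]=[CH:1]1`

We begin with the ring of six reacting atoms on the board: C9, C6, C8, O4, C1 and C5, in that order around the ring. Here is the whole step for the chloro member: `Cl[C:6](=[CH2:9])[CH:8]=[O:4].C1[CH:5]=[CH:1]1>>Cl[C:6]1=[CH:8][O:4][C@H:1]2C[C@H:5]2[CH2:9]1`. In this ring C9-C5 forms and O4-C1 forms. Along the old skeleton, C9-C6 drops to a single bond, C6-C8 rises to a double bond, C8-O4 drops to a single bond, and C5-C1 drops to a single bond. The partner for both members is the same small ring, `C1=CC1`.

Now the one change. We set the chloro member, `[CH2:9]=[C:6](Cl)[CH:8]=[O:4]`, beside the ethyl member, `[CH2:9]=[C:6]([CH:8]=[O:4])CC`. The two differ only in the group on C6. That atom forms no new bond of its own, yet it belongs to the reacting ring, and it stands next to C9, the methylene end that forms the bond to C5. So the group sits directly on the path of the electrons we are pushing around the ring. What does this one swap do to the barrier? Does it alter the way the two new bonds share the work? And where does each reaction end?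

We need energies on the board now: what follows is electronic energy at ωB97M-V/def2-TZVP on geometries from B3LYP-D3(BJ)/def2-SVP in the gas phase wherever nothing else is named, with each barrier counted from the separated molecules. For this swap at C6, from the ethyl member to the chloro member the barrier in electronic energy above the separated molecules at ωB97M-V/def2-TZVP//B3LYP-D3(BJ)/def2-SVP in the gas phase goes down by 3.6 kcal/mol, from 14.5 kcal/mol to 10.9 kcal/mol.

Let us look inside each transition state, both of them endo. To talk about progress we fix the scale: the bond orders are of Wiberg's kind, in the IAO basis, at B3LYP-D3(BJ)/def2-SVP. C9 stands one bond from C6, and O4 stands two bonds from it. We take C9-C5 as the bond to ask about, and set O4-C1 against it. C9-C5 is further along than O4-C1 at the transition state of the chloro member. And with the ethyl group on C6? C9-C5 is further along than O4-C1 at the transition state of the ethyl member.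

How far have these bonds come, and how evenly do they move? The two members are about the same in the mean share of their change in bond order that the two forming bonds have made, the share of its change in bond order that C9-C5 has made, the share of its change in bond order that O4-C1 has made and the synchronicity, all at the transition state. Where on the path do these saddle points stand? The transition state is early in both members.

Now the end of the step: the fused products `Cl[C:6]1=[CH:8][O:4][C@H:1]2C[C@H:5]2[CH2:9]1` and `CC[C:6]1=[CH:8][O:4][C@H:1]2C[C@H:5]2[CH2:9]1`, each with a new ring holding O4 and a double bond between C6 and C8. For these two, the reaction energy in electronic energy between the separate, relaxed molecules of the two sides at ωB97M-V/def2-TZVP//B3LYP-D3(BJ)/def2-SVP in the gas phase for the chloro member, -56.7 kcal/mol, is lower than that for the ethyl member, -53.3 kcal/mol.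

One last look at the pair of barriers: the barrier in electronic energy above the separated molecules at B3LYP-D3(BJ)/def2-SVP in the gas phase for the ethyl member, 8.3 kcal/mol, is higher than that for the chloro member, 4.6 kcal/mol.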